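Let us start at the board with the step as drawn: `c1ccc([C:9]#[N+:8][S-:5])cc1.CCC[CH:3]=[CH2:4]>>CCC[C@H:3]1[C:9](c2ccccc2)=[N:8][S:5][CH2:4]1`. On the first molecule, C9 carries a phenyl group and is tied to N8, and N8 is tied to S5; N8 bears the formal positive charge and S5 the formal negative one. On the alkene, C3 carries a propyl chain and one hydrogen, and C4 is the methylene end with two hydrogens. Reading across the arrow, C9-C3 forms, S5-C4 forms, and C3-C4 drops to a single bond. C9-N8 is drawn triple on the left and double on the right. The product as drawn holds a five-membered ring made of three carbons, one nitrogen and one sulfur.

The step drawn here, read from left to right, is a 1,3-dipolar cycloaddition of a nitrile sulfide to an alkene.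

What do we want to know? How high is the saddle point of this step? How much does that figure move when we keep the geometries and change the level? What happens to it in a continuum solvent? And how much energy separates the two ends of the path?

Let us fix the convention: what follows is electronic energy at ωB97M-V/def2-TZVP on geometries from B3LYP-D3(BJ)/def2-SVP in the gas phase, with each barrier counted from the separated molecules, wherever nothing else is named. The saddle point of this step carries a 9.9 kcal/mol barrier at ωB97M-V/def2-TZVP//B3LYP-D3(BJ)/def2-SVP in the gas phase, in electronic energy, above the separated molecules.

That is one number for one saddle point, and the same structures can be scored in other ways. Keeping the geometries fixed, on the geometries optimised at B3LYP-D3(BJ)/def2-SVP, the saddle point's and those of the minima on both sides, the barrier in electronic energy above the separated molecules in the gas phase comes to 5.7 kcal/mol at B3LYP-D3(BJ)/def2-SVP, 14.4 kcal/mol at B3LYP/6-31G(d), 6.7 kcal/mol at PBE0-D3(BJ)/def2-TZVP, 11.5 kcal/mol at ωB97X-D/def2-TZVP and 9.9 kcal/mol at ωB97M-V/def2-TZVP.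

We now take three shifts against the geometry's own level, one at a time. For the first of them, going from B3LYP-D3(BJ)/def2-SVP to B3LYP/6-31G(d)//B3LYP-D3(BJ)/def2-SVP, in electronic energy in the gas phase, raises the barrier, counted from the separated molecules, by 8.7 kcal/mol. Next on the board, going from B3LYP-D3(BJ)/def2-SVP to PBE0-D3(BJ)/def2-TZVP//B3LYP-D3(BJ)/def2-SVP, in electronic energy in the gas phase, moves the barrier, counted from the separated molecules, by 1.0 kcal/mol: the two values count as about the same. For the remaining one, going from B3LYP-D3(BJ)/def2-SVP to ωB97X-D/def2-TZVP//B3LYP-D3(BJ)/def2-SVP, in electronic energy in the gas phase, raises the barrier, counted from the separated molecules, by 5.8 kcal/mol.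

Last come the two continuum solvents, each under two models. Starting with the first solvent, the barrier, counted from the separated molecules, rises by 1.2 kcal/mol on the way from the gas phase into a conductor-like polarizable continuum model of toluene, at B3LYP-D3(BJ)/def2-SVP, in electronic energy. In the other model of that solvent, the barrier, counted from the separated molecules, rises by 2.2 kcal/mol on the way from the gas phase into the SMD (solvation model based on density) continuum model of toluene, at B3LYP-D3(BJ)/def2-SVP, in electronic energy. Moving to the second solvent, the barrier, counted from the separated molecules, rises by 2.3 kcal/mol on the way from the gas phase into a conductor-like polarizable continuum model of acetonitrile, at B3LYP-D3(BJ)/def2-SVP, in electronic energy. In its other model, the barrier, counted from the separated molecules, rises by 2.7 kcal/mol on the way from the gas phase into the SMD (solvation model based on density) continuum model of acetonitrile, at B3LYP-D3(BJ)/def2-SVP, in electronic energy.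

Now the other end of the path, the five-membered ring. The step has a reaction energy of -36.7 kcal/mol at B3LYP-D3(BJ)/def2-SVP in the gas phase, in electronic energy, between the minima at the two ends of the path. The same path shows a reaction energy of -46.3 kcal/mol at ωB97M-V/def2-TZVP//B3LYP-D3(BJ)/def2-SVP in the gas phase, in electronic energy, between the minima at the two ends of the path.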